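The forecaster could see the two structures and which bonds change, and it knew the level, the medium and what was asked. It could see no number of the calculation.

The step as drawn is `N#CC[N:7]=[N+:2]=[N-:5].COc1cccc(C[C:4]#[CH:3])c1>>COc1cccc(C[c:4]2[n:7](CC#N)[n:2][n:5][cH:3]2)c1`. The step drawn here, read from left to right, is a 1,3-dipolar cycloaddition of an azide to an alkyne. Partner A is `N#CC[N:7]=[N+:2]=[N-:5]`, which bears N2, N5 and N7, and partner B is `[CH:3]#[C:4]Cc1cccc(OC)c1`, which bears C3 and C4. N7 carries the cyanomethyl group. C4 carries the benzylic group and C3 carries a hydrogen. Two bonds form, N7-C4 and N5-C3. The product holds a ring of five atoms, three of them nitrogen.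

How high should the barrier be? The forecaster reasoned that the cyanomethyl group would pull electron density out of the azide and lower its frontier orbitals. It expected the alkyne to be neither activated nor strongly polarized by its benzylic substituent. The forecaster concluded that these weakly matched partners would add slowly.

Which forming bond should be the shorter at the saddle point? The forecaster mistook N5 for the more nucleophilic end of the dipole, which in an azide is the substituted nitrogen, and reasoned that C3 would be the more accessible end of the alkyne. It expected N5-C3 to be the shorter bond. It expected N7-C4 to be the longer, since that bond would join the substituted nitrogen to the carbon with the benzylic group.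

Where on the path should the saddle point lie? The forecaster argued that the strongly exothermic closure of the ring should place it early, with both forming bonds still long.

Now the computed structure, and the first forming bond. The optimised saddle point has N7-C4 at 2.28 Å at the transition state. The forecast of 2.30 Å for N7-C4 is 0.02 Å longer than the calculated value and counts as a hit.

The other forming bond belongs to the same structure. Its entry is N5-C3 at 2.08 Å. The forecast of 2.12 Å for N5-C3 is 0.04 Å longer than the calculated value and counts as a hit.

Charges are IAO charges and bond orders are Wiberg bond orders in the IAO basis, at B3LYP-D3(BJ)/def2-SVP. How far along the path do the forming bonds stand? For scale, the calculation has N7-C4 at 1.37 Å at the product end of the path and N5-C3 at 1.36 Å. The saddle point itself carries a bond order of 0.24 for N7-C4 at the transition state and a bond order of 0.34 for N5-C3. Inside the two partners, the same point shows a bond order of 1.44 for N7-N2, a bond order of 2.10 for N2-N5 and a bond order of 2.52 for C4-C3. N7-C4 stands at 19% of its change in bond order, and N5-C3 stands at 25% of its change in bond order. On average the two forming bonds stand at 22% of their change in bond order. The blind forecast that the transition state would be early holds: this is an early transition state.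

Which way does charge move between the partners? Partner B has given up 0.08 e of charge at the transition state, and partner A has taken up 0.08 e of charge at the transition state. The frontier orbitals of the separate partners come next. The gap from the HOMO of partner B to the LUMO of partner A at B3LYP-D3(BJ)/def2-SVP, 4.5 eV, is smaller than the gap from the HOMO of partner A to the LUMO of partner B at B3LYP-D3(BJ)/def2-SVP, 7.6 eV.

What does it cost to bend the two partners into their saddle-point shapes? What follows is enthalpy at ωB97M-V/def2-TZVP on geometries from B3LYP-D3(BJ)/def2-SVP in the gas phase, with each barrier counted from the complex of the two partners, wherever nothing else is named. The electronic distortion energy of partner B at B3LYP-D3(BJ)/def2-SVP in the gas phase, 8.9 kcal/mol, is smaller than that of partner A, 18.9 kcal/mol.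

What does the whole step release? Between its two ends the calculation arrives at a reaction energy that comes to -65.6 kcal/mol in enthalpy between the minima at the two ends of the path at ωB97M-V/def2-TZVP//B3LYP-D3(BJ)/def2-SVP in the gas phase.

And how high is the barrier above the complex? With the saddle point and the minima on both sides kept as optimised at B3LYP-D3(BJ)/def2-SVP, the barrier in enthalpy above the complex of the two partners in the gas phase comes to 17.1 kcal/mol at B3LYP-D3(BJ)/def2-SVP, 16.8 kcal/mol at B3LYP/6-31G(d), 16.7 kcal/mol at PBE0-D3(BJ)/def2-SVP, 20.8 kcal/mol at ωB97X-D/def2-SVP and 22.3 kcal/mol at ωB97M-V/def2-TZVP. The blind forecast of 25.0 kcal/mol for the barrier in enthalpy above the complex of the two partners at ωB97M-V/def2-TZVP//B3LYP-D3(BJ)/def2-SVP in the gas phase lies 2.7 kcal/mol over the calculated value.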